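Let us put the two reactants side by side, `C[C:9](C)([C:6]#N)[CH2:7][NH:2]N` for the amino member and `C[C:9](C)([C:6]#N)[CH2:7][NH:2]O` for the hydroxy member. We read the skeleton off the drawing. C9 is a quaternary carbon with two methyl groups, the cyano carbon C6 and the methylene C7. C7 is bonded to N2, and N2 bears one hydrogen and the group that varies. That group sits directly on N2, an atom that gives up one bond and takes on another. On the product side we draw `[CH2:7]=[C:9](C)C` in both cases, next to `N#[C:6][NH:2]N` or `N#[C:6][NH:2]O`. Between reactant and products, N2-C6 forms, C9-C6 breaks and C7-N2 breaks, and C9-C7 rises to a double bond. The four reacting atoms N2, C7, C9 and C6 form a ring at the saddle point.

What would one say with the structures alone? The forecaster reasoned that oxygen should pull electron density away from N2 and leave its lone pair a weaker donor toward C6. The forecaster argued that the amino group would be the better donor, so the hydrazine nitrogen should be the more nucleophilic one. It reasoned that N2 must give up one bond while building another, so a poorer donor should raise the cost. The forecaster thought that the cyanamide product would also be better stabilised with the amino group on N2. The amino member was therefore expected to have the lower barrier, by a moderate margin.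

Now we need energies, and the convention comes with them: energies are given in electronic energy at B3LYP-D3/TZVP in the gas phase, unless something else is named, and a barrier is counted from the reactant as the data set optimised it on its own. The energies are the RGD1 data set's own, at B3LYP-D3/TZVP; the set assigned each saddle point to its reaction with a trained classifier and reports no path followed from any of them at a DFT level; bond orders and charges are ours, at B3LYP-D3(BJ)/def2-SVP on the data set's geometries. On the two barriers: the blind forecast that the amino member would have the lower barrier holds: the barrier in electronic energy at B3LYP-D3/TZVP in the gas phase (above the reactant as the data set optimised it on its own) for the amino member, 73.1 kcal/mol, is lower than that for the hydroxy member, 75.5 kcal/mol. The calculation gives the difference directly: the barrier in electronic energy at B3LYP-D3/TZVP in the gas phase (above the reactant as the data set optimised it on its own) of the hydroxy member lies 2.4 kcal/mol above that of the amino member. On the size of that gap: the blind forecast of 2.0 kcal/mol for the gap by which the amino member would lie below the other, both barriers taken in electronic energy at B3LYP-D3/TZVP in the gas phase (above the reactant as the data set optimised it on its own), came out 0.4 kcal/mol too small, which counts as a hit.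

Next we look at the saddle points, and we write one note on the quantities on the board: charges are IAO charges and bond orders are Wiberg bond orders in the IAO basis, at B3LYP-D3(BJ)/def2-SVP on the data set's geometries. The changed group sits on N2, and we ask about that atom itself: the charge on N2 at the transition state of the amino member, -0.20 e, is more negative than that at the transition state of the hydroxy member, -0.12 e. Then the bonds of the amino member: at the transition state of the amino member, C9-C6 is less advanced than N2-C6, and at the transition state of the amino member, C9-C6 is less advanced than C7-N2. For the hydroxy member the calculation finds that N2-C6 is further along than C9-C6 at the transition state of the hydroxy member, and at the transition state of the hydroxy member, C7-N2 is further along than C9-C6. Setting the remaining quantities side by side, the two members are about the same in the share of its change in bond order that N2-C6 has made, the share of its change in bond order that C9-C6 has made, the share of its change in bond order that C7-N2 has made, the charge on C6, the charge on C9 and the charge on C7, all at the transition state. On position, the transition state is central in both members. What remains is the product side, where the calculation finds that the reaction energy in electronic energy at B3LYP-D3/TZVP in the gas phase (between the molecules of the two sides, each as the data set optimised it on its own) for the amino member, 22.6 kcal/mol, is lower than that for the hydroxy member, 28.4 kcal/mol.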